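`c1ccc([C:8]2=[CH:9][CH:1]=[CH:4][C@@H:2]2[SiH3:6])nc1`

Reading the drawing: the silyl group sits on C2, and a pyridine ring sits on C8, the ring neighbour of C2, in `c1ccc([C:8]2=[CH:9][CH:1]=[CH:4][C@@H:2]2[SiH3:6])nc1>>c1ccc([C:8]2=[CH:2][C@@H:4]([SiH3:6])[CH:1]=[CH:9]2)nc1`. The step drawn here, read from left to right, is a [1,5]-sigmatropic shift of a silyl group around a cyclopentadiene ring.

Reactant, atom by atom. The ring is a cyclopentadiene, five carbons in the order C2, C4, C1, C9, C8. C2 is its one saturated carbon: it bears silicon Si6 and one hydrogen, and it is bonded to C4 on one side and C8 on the other. As drawn, C2 is a stereocentre. The ring double bonds are C4-C1 and C9-C8, linked by the single bond C1-C9. C4, C1 and C9 each carry one hydrogen. C8 carries no hydrogen, just the pyridine ring, attached through the pyridine carbon next to the nitrogen. Silicon carries three hydrogens and stays that way across the step. Both molecules are neutral as drawn, and no bond inside the pyridine ring changes.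

What changes: Si6-C2 breaks and Si6-C4 forms, which puts silicon on the ring neighbour of its old carbon. C2-C8 rises to a double bond, and so does C1-C9. C4-C1 drops to a single bond, and C9-C8 does too.

New in the product: C4 is the saturated ring carbon and the stereocentre, bearing the silyl group and one hydrogen. C2 bears one hydrogen and is doubly bonded to C8, which keeps its pyridine ring. One ring atom, C2, now separates the silyl carbon from the pyridyl carbon.

Gas phase, electronic energies, barriers from the reactant at its lowest located minimum; the geometries come from B3LYP-D3(BJ)/def2-SVP. 14.6 kcal/mol at B3LYP/def2-SVP, 15.1 kcal/mol at B3LYP-D3(BJ)/def2-SVP: this step's barrier moves by +0.5 kcal/mol between the two. In its class, 212 steps computed alike, the same change comes to -0.4 kcal/mol in the median and to between -1.1 kcal/mol and +0.4 kcal/mol in eight of ten: this step lies over the upper end of that span. The class's median move, -0.4 kcal/mol, is small: what counts on a next step of this class computed alike is the allowance: the barrier at B3LYP/def2-SVP with the median added came within 0.8 kcal/mol of the barrier at B3LYP-D3(BJ)/def2-SVP in eight of ten or more of these steps. Held against this step: the sum, 14.2 kcal/mol, lies 0.9 kcal/mol from the barrier at B3LYP-D3(BJ)/def2-SVP, 15.1 kcal/mol: outside the allowance.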